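`CO[C@H:9]1[C:1](=O)[CH:5]=[C:4]1OC(C)=O>>CO/[CH:9]=[C:4](/OC(C)=O)[CH:5]=[C:1]=O`

`CO[C@@H:9]1[C:1](=O)[CH:5]=[C:4]1O[Si](C)(C)C>>CO/[CH:9]=[C:4](/O[Si](C)(C)C)[CH:5]=[C:1]=O`

Read from left to right, both reactions drawn here are of one class: each is an electrocyclic ring opening of a cyclobutenone to a vinylketene.

Both reactions start from the same four-membered ring and break it at the same place. In the acetoxy member and in the trimethylsiloxy member alike, the ring is made of C1, C5, C4 and C9. C1 is a ketone carbon. C5 carries one hydrogen and is doubly bonded to C4. C9 carries one hydrogen and a methoxy group, and it closes the ring through single bonds to C1 and C4. One bond breaks in each reaction: C1-C9, and none forms. Along the remaining chain, C1-C5 rises to a double bond, C4-C9 rises to a double bond, and C5-C4 drops to a single bond. The one group that is changed sits on C4: an acetoxy group in the acetoxy member, a trimethylsiloxy group in the trimethylsiloxy member, each joined through its oxygen. C4 is neither end of the breaking bond, but it is directly bonded to C9, which is one end of it. Each product is an open chain with a ketene at C1 and the methoxy group at the far end, on C9.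

One set of geometries, from B3LYP-D3(BJ)/def2-SVP, serves both levels; electronic energy and the gas phase hold for every barrier here; a gap is called only where it is larger than 1.0 kcal/mol; both members' barriers are counted from the reactant at its lowest located minimum.

The acetoxy member's barrier stands at 30.2 kcal/mol and the trimethylsiloxy member's at 35.2 kcal/mol at B3LYP-D3(BJ)/def2-SVP: the acetoxy member has the lower one, by 5.0 kcal/mol.

At ωB97M-V/def2-TZVP one finds a barrier of 34.8 kcal/mol for the acetoxy member and of 38.7 kcal/mol for the trimethylsiloxy member: the acetoxy member has the lower one, by 3.9 kcal/mol.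

Between B3LYP-D3(BJ)/def2-SVP and ωB97M-V/def2-TZVP the two barriers move by +4.6 kcal/mol (the acetoxy member) and +3.5 kcal/mol (the trimethylsiloxy member); the gap, the trimethylsiloxy member's barrier less the acetoxy member's, goes from +5.0 kcal/mol to +3.9 kcal/mol: a move of 1.1 kcal/mol.

Over 350 counted pairs, made of 307 reactions of this class, by size, the median move is 3.1 kcal/mol for a barrier and 0.5 kcal/mol for a gap, and eight gaps of ten move by 0.9 kcal/mol or less; of the 237 pairs whose gap is called at B3LYP-D3(BJ)/def2-SVP, the order is kept at ωB97M-V/def2-TZVP by 192, turned round by none and too close to call for 45; this pair is among those counted.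

Turning to a further pair of the class, the gap at ωB97M-V/def2-TZVP is usually found within 0.9 kcal/mol of the gap at B3LYP-D3(BJ)/def2-SVP; a barrier by itself moves by 3.1 kcal/mol in the median, at least twice as far as a gap (0.5 kcal/mol); the 0.9 kcal/mol comes from the spread of the gaps' moves and holds nothing of the error of either level.

With 1.1 kcal/mol, the move of this pair's gap lies beyond the 0.9 kcal/mol that eight of ten keep; the order of the two holds, with the acetoxy member the lower at B3LYP-D3(BJ)/def2-SVP as at ωB97M-V/def2-TZVP.

How often such an estimate holds was counted on some computed cases of the class; for further cases it may hold less often.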